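Question: how high is the barrier, and what does the transition state look like, when the amine `C[NH:8]C(O)CO` adds its N8-H8 bond to `[N:1]#[N:9]` to give `[H]/N=N\N(C)C(O)CO`?

The forecaster thought at once that dinitrogen would be the least willing partner for such an addition. It reasoned that the triple bond is very strong and that the molecule is nonpolar, so that the lone pair on N8 would find nothing to attack. The forecaster argued further that a ring of four reacting atoms would force the migrating hydrogen into a cramped geometry with poor orbital overlap. The substituents on N8 were expected to make the amine a reasonably good donor, but the forecaster judged that this would help only slightly. From these points it expected a very large barrier. The forecaster reasoned that the exchange of bonds would cost energy overall, so the transition state should sit toward the product side. The amine's bond to hydrogen was expected to be stretched considerably beyond its normal length. The new nitrogen-nitrogen bond was expected to form late, after dinitrogen had been bent and partially reduced, and the forecaster pictured it as approaching a single bond.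

The drawn structures fix what has to change. In the reactants H8 is bonded to N8, which also bears a methyl group and a carbon with a hydroxyl group and a hydroxymethyl group. In the product N8-H8 is lost, N8-N1 is a new bond, and N9-H8 is a new bond. N1-N9, drawn triple in the reactant, is drawn double in the product. The four atoms N8, N1, N9 and H8 form the ring of the transition state.

For the geometry of that ring the calculation gives N9-H8 at 1.17 Å and N8-N1 at 2.00 Å and N8-H8 at 1.62 Å at the transition state. A word on definitions comes next: charges are IAO charges and bond orders are Wiberg bond orders in the IAO basis, at B3LYP-D3(BJ)/def2-SVP on the data set's geometries. By these measures the calculation gives an N8-H8 bond order of 0.30 at the transition state and an N1-N9 bond order of 2.35. On the two new bonds: the bond order of N9-H8 at the transition state, 0.59, and that of N8-N1, 0.57, are about the same. On the two bonds to hydrogen: N8-H8 and N9-H8 are about equally far along at the transition state. Averaged over the ring, the three forming and breaking bonds have made 61% of their change in bond order on average at the transition state. The calculation also places a charge of -0.32 e on N8 and a charge of 0.24 e on H8.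

Now the energies, and the convention for them: barriers are counted from the separate reactants, each as the data set optimised it on its own; unless something else is named they are given in electronic energy, in the gas phase, at B3LYP-D3/TZVP. The RGD1 data set gives the energies, at B3LYP-D3/TZVP; ours, on the set's geometries, are the bond orders and charges, at B3LYP-D3(BJ)/def2-SVP; the set assigned the saddle point to this reaction with a trained classifier, and it reports no path followed from it at a DFT level. For the addition the calculation gives a barrier in electronic energy at B3LYP-D3/TZVP in the gas phase (above the separate reactants, each as the data set optimised it on its own) that comes to 91.0 kcal/mol. The balance between the two sides is a reaction energy in electronic energy at B3LYP-D3/TZVP in the gas phase (between the molecules of the two sides, each as the data set optimised it on its own) that comes to 47.7 kcal/mol. For the way back the calculation gives a reverse barrier of 43.3 kcal/mol in electronic energy at B3LYP-D3/TZVP in the gas phase (above the product as the data set optimised it on its own).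

The verdicts come item by item. On the position of the saddle point: the blind forecast that the transition state would be late holds: the saddle point is late. On the new nitrogen-nitrogen bond: the blind forecast of 1.80 Å for N8-N1 at the transition state came out 0.20 Å too short. On the breaking bond to hydrogen: the forecast of 1.35 Å for N8-H8 came out 0.27 Å too short. On the barrier: the blind forecast of 70.0 kcal/mol for the barrier in electronic energy at B3LYP-D3/TZVP in the gas phase (above the separate reactants, each as the data set optimised it on its own) came out 21.0 kcal/mol too low.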